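I start from the drawing: `[H]/N=[CH:5]/[C:9](C)=[N:3]\[C:7](N)=O>>C[C:9]#[N:3].[H]/N=[CH:5]/[C:7](N)=O`.

The forecaster thought of a four-center fragmentation on seeing it. C7 would migrate from N3 to C5. C9 and N3 would be left to close up into a triple bond.

I check that picture against the atoms. C5 carries the imine nitrogen and a hydrogen, and it is joined to C9. C9 carries the methyl group and a double bond to N3. N3 is joined to C7, and C7 carries the carbonyl oxygen and the amino group. So C5, C9, N3 and C7 form a chain, and its two ends must meet. C7-C5 forms. C9-C5 breaks, and C7-N3 breaks. The products are `CC#N` and `[H]/N=C/C(N)=O`.

Back to the forecaster. The forecaster judged such a shift across a four-membered ring to be electronically unfavourable. It reasoned that the one relief would be an electrophilic carbonyl carbon meeting a somewhat nucleophilic C5, probably a mistaken view of C5, which as drawn is an electron-poor imine carbon. It argued that the amino group on C7 would blunt that electrophilicity. It reasoned that the triple bond and the release of two fragments would pay off only late on the path. So the climb should get no help from that gain. The forecaster guessed a figure for the barrier from this reasoning. It expected C7-N3 to be stretched past a normal amide length at the transition state. It expected C7-C5 to be still long there. The forecaster reasoned that bond making and bond breaking would be comparably advanced. It concluded that the transition state should sit centrally between reactant and products.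

I go through the calculation now, one item at a time. What follows is electronic energy at ωB97M-V/def2-TZVP on geometries from B3LYP-D3(BJ)/def2-SVP in the gas phase wherever nothing else is named, with each barrier counted from the minimum at the reactant end of the path. The saddle point carries a single imaginary frequency of 945i cm-1. I commit to the height of the climb: the calculation puts it at a 95.2 kcal/mol barrier in electronic energy above the minimum at the reactant end of the path at ωB97M-V/def2-TZVP//B3LYP-D3(BJ)/def2-SVP in the gas phase. The blind forecast of 52.0 kcal/mol for the barrier in electronic energy above the minimum at the reactant end of the path at ωB97M-V/def2-TZVP//B3LYP-D3(BJ)/def2-SVP in the gas phase was 43.2 kcal/mol too low. The step as a whole comes out with a -1.0 kcal/mol reaction energy in electronic energy between the minima at the two ends of the path at ωB97M-V/def2-TZVP//B3LYP-D3(BJ)/def2-SVP in the gas phase.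

Geometry next. The bond to N3 opens with a C7-N3 distance of 1.42 Å at the reactant end of the path. Then comes a C7-N3 distance of 1.91 Å at the transition state. The forecast of 1.95 Å for C7-N3 was 0.04 Å too long, which counts as a hit.

I move to the forming bond. The optimised structure has a C7-C5 distance of 2.00 Å. The forecast of 2.05 Å for C7-C5 was 0.05 Å too long, which counts as a hit. Beyond that stands a C7-C5 distance of 1.51 Å at the product end of the path.

One bond remains, the one between the two carbons of the old chain. It opens with a C9-C5 distance of 1.50 Å at the reactant end of the path. Then comes a C9-C5 distance of 2.00 Å at the transition state. C7-C5 at the transition state, 2.00 Å, and C9-C5, 2.00 Å, are about the same.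

How far has each bond come? Charges are IAO charges and bond orders are Wiberg bond orders in the IAO basis, at B3LYP-D3(BJ)/def2-SVP. The three ring bonds show C7-C5 with a bond order of 0.37 at the transition state, C9-C5 with a bond order of 0.38 and C7-N3 with a bond order of 0.38. The bond order of C9-C5 at the transition state, 0.38, and that of C7-N3, 0.38, are about the same. The bond inside the coming nitrile stands as C9-N3 with a bond order of 2.31 at the transition state.

I put these on a common scale. C7-C5 stands at 38% of its change in bond order. C9-C5 stands at 62% of its change in bond order. C7-N3 stands at 63% of its change in bond order. C9-C5 is further along than C7-C5 at the transition state. On this scale bond breaking runs ahead of bond making, whereas the forecaster expected the two to be comparably advanced. Along the path the bonds change in one stage, and along the path C7-N3 and C9-C5 change together. The three forming and breaking bonds have made 54% of their change in bond order on average at the transition state. The blind forecast that the transition state would be central holds: the transition state is central.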